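`c12c3c4c(c([c:4]cc4n2c(=O)c2c(cccc2)c1ncc3)OC[CH:6]=[CH2:8])CN(C)C`

The bonds to name here are C6-C4 and C8-C6, both labelled in the drawn reaction: `c12c3c4c(c([c:4]cc4n2c(=O)c2c(cccc2)c1ncc3)OC[CH:6]=[CH2:8])CN(C)C>>c1cnc2c3c1c1c(c4OC[C@@H:6]([c:4]4cc1n3c(c1ccccc21)=O)[CH2:8])CN(C)C`. C6-C4 forms. C8-C6 turns into a single bond, and the alkene is gone from the product. The drawing shows a closure of a five-membered ring by an aryl radical at an allyl group.

What stands around the reacting atoms? In the reactant, C4 is the ring carbon with the open valence, and it carries no hydrogen. Next to it is the ring carbon that bears the allyl oxygen, and the next ring carbon round holds the dimethylaminomethyl group. C6 is the inner alkene carbon of the allyl group, joined through a methylene to that oxygen, and C8 is the terminal methylene. In the product, C6 is bonded to C4, the oxygen is part of the new ring, and C8 hangs off C6 as a methylene carrying the unpaired electron.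

How far apart are C6 and C4 at the saddle? The calculation returns a C6-C4 separation of 2.33 Å in the transition structure, against C6-C4 measuring 1.52 Å in the path's last minimum. And does the alkene bond there stand near its length in the reactant or near its length in the product? The optimised structures have C8-C6 at 1.32 Å at the path's reactant end, C8-C6 measuring 1.34 Å in the transition structure and C8-C6 measuring 1.48 Å at the path's product end.

How high is the barrier to closing this ring, and where does the step finish? The source of energies and coordinates is OrbMol v2, which is a neural network potential. From here on, numbers mean gas-phase free energy (Grimme's treatment of low modes, 298 K, 1 atm), counted from the reactant-side minimum. The ring closure costs a barrier of 2.4 kcal/mol. The step comes out with a -34.5 kcal/mol reaction energy, from start to end of the path. The path started from a single starting conformer. The potential approximates ωB97M-V with def2-TZVPD.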